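`NC(=O)[C:4]([CH2:1][CH2:9][CH:6]=[CH2:3])=[CH2:2]`

Notes to self, for when I come back to this one. Look at the substituents before anything else. An amide group sits on C4, and it is the one substituent on the six-carbon chain. C4 is double bonded to the methylene end C2 and single bonded to C1. From C1 the chain runs through C9 to C6, and C6 is double bonded to the methylene end C3. C2 and C3 carry no group at all. The step as drawn: `NC(=O)[C:4]([CH2:1][CH2:9][CH:6]=[CH2:3])=[CH2:2]>>NC(=O)[C:4](=[CH2:1])[CH2:2][CH2:3][CH:6]=[CH2:9]`. The step drawn here, read from left to right, is a Cope rearrangement.

Reading the drawing: C3-C2 forms and C9-C1 breaks. C6-C9 and C1-C4 each rise to a double bond; C3-C6 and C4-C2 each drop to a single bond. Strip the labels and both sides read as the same molecule, `C=CCCC(=C)C(N)=O`. The reacting atoms C2, C4, C1, C9, C6 and C3 form a ring of six atoms at the transition state, and its shape is a boat.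

The forecaster reasoned that the path would be degenerate, with two ends of equal depth. It reasoned that symmetry should place the transition state at the exact midpoint. The forecaster concluded that the two bond changes would be simultaneous. It inferred a central transition state and a single concerted stage. It judged that one amide group would be too little to open a stepwise biradical route. For the height, the forecaster reasoned that a boat would pay for eclipsing of the two allyl fragments and for an antibonding interaction between C4 and C6. It thought that the conjugating amide group should trim the barrier slightly. The forecaster concluded that these effects should fix its figure for the barrier.

Energies next. The level is B3LYP-D3(BJ)/def2-SVP in the gas phase and the energies are given in electronic energy, unless something else is named; a barrier is counted from the minimum at the reactant end of the path. Charges are IAO charges and bond orders are Wiberg bond orders in the IAO basis.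

Watch C3-C2 and C9-C1 on the climb: 24% into the stretch of the path in which the bonds change, the electronic energy at B3LYP-D3(BJ)/def2-SVP in the gas phase stands at 31.0 kcal/mol above the minimum at the reactant end of the path; C3-C2 is 2.44 Å long (bond order 0.13), C9-C1 is 1.90 Å long (0.76).

Where does the transition state lie? The transition state lies at 50% of the stretch of the path in which the bonds change. The blind forecast that the transition state would be central holds: judged by how far the bond changes have come at the transition state, 50% on average (under 40% early, over 60% late), the transition state is central; the per cent of the stretch says where it lies on the way, which is another measure.

How high is it? The climb comes out as a barrier in electronic energy above the minimum at the reactant end of the path at ωB97M-V/def2-TZVP//B3LYP-D3(BJ)/def2-SVP in the gas phase that comes to 45.9 kcal/mol. Beside it stands a barrier in electronic energy above the minimum at the reactant end of the path at B3LYP-D3(BJ)/def2-SVP in the gas phase that comes to 39.8 kcal/mol. The blind forecast of 42.0 kcal/mol for the barrier in electronic energy above the minimum at the reactant end of the path at B3LYP-D3(BJ)/def2-SVP in the gas phase lies 2.2 kcal/mol over the calculated value.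

Do C3-C2 and C9-C1 change together or one after the other? C3-C2 is half changed at 55% of the stretch of the path in which the bonds change, and C9-C1 is half changed at 45% of that stretch. The blind forecast that the two bonds would change together along the path has the numbers leaning against it: they put the breaking of C9-C1 ahead, though not by enough on every measure for a firm call. On the count of stages, the forecast that the path would run in one stage holds: along the path the bonds change in one stage.

Back to C3-C2 and C9-C1 once more: 96% into the stretch of the path in which the bonds change, the electronic energy at B3LYP-D3(BJ)/def2-SVP in the gas phase stands at 19.4 kcal/mol above the minimum at the reactant end of the path; C3-C2 is 1.67 Å long (bond order 0.91), C9-C1 is 2.60 Å long (0.04). At 96% of that stretch the path is not yet at its end: the energy there lies 17.6 kcal/mol above the minimum at the product end of the path. Then comes a 1.8 kcal/mol reaction energy in electronic energy between the minima at the two ends of the path at B3LYP-D3(BJ)/def2-SVP in the gas phase.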